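`Clc1ccc(/[CH:4]=[CH:7]/[CH2:1][SiH3:5])cc1`

Which bonds change in the step below, what sits at its reacting atoms, and how high is its barrier?

As drawn, a silyl group sits on the methylene carbon C1 and a para-chlorophenyl ring sits on the alkene carbon C4 in `Clc1ccc(/[CH:4]=[CH:7]/[CH2:1][SiH3:5])cc1>>Clc1ccc([C@@H:4]([SiH3:5])[CH:7]=[CH2:1])cc1`. The step drawn here, read from left to right, is a 1,3-silyl shift of an allylsilane.

The reactant is an open chain of three carbons, C4, C7 and C1, attached to the benzene ring through C4. C4 and C7 share the double bond, and each of them bears one hydrogen. The ring and C1 stand trans across that double bond. C1 bears two hydrogens and is joined to C7 and to the silicon atom Si5. Si5 bears three hydrogens and is joined to no other carbon. The chlorine atom stands on the benzene ring, para to the chain, and none of its bonds changes.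

The bonds that change all lie among Si5, C1, C7 and C4. Si5-C1 breaks and Si5-C4 forms. C1-C7 rises to a double bond, and C7-C4 drops to a single bond. Each hydrogen stays on the atom that bore it, and no ring forms or opens.

The product `[CH2:1]=[CH:7][C@H:4]([SiH3:5])c1ccc(Cl)cc1` has a terminal vinyl group made of C7 and C1, with C1 as its methylene end. C4 is now a stereocentre: it bears the silyl group, the para-chlorophenyl ring, the vinyl group and one hydrogen, and the structure is drawn as a single enantiomer.

Both barriers are electronic energies in the gas phase, counted from the reactant at its lowest located minimum, on geometries from B3LYP-D3(BJ)/def2-SVP. At B3LYP-D3(BJ)/def2-SVP this step's barrier is 48.1 kcal/mol, at B3LYP-D3(BJ)/def2-TZVP 46.8 kcal/mol: a move by -1.3 kcal/mol. Among the 138 steps of its class computed alike the median move is -1.3 kcal/mol; between -1.6 kcal/mol and -0.9 kcal/mol lie eight of ten: this step lies inside that span. The barrier at B3LYP-D3(BJ)/def2-SVP with the class's median added came within 0.4 kcal/mol of the barrier at B3LYP-D3(BJ)/def2-TZVP in eight of ten or more of these steps: allow for as much on a next step of the class. On this step itself 48.1 kcal/mol with the median added gives 46.8 kcal/mol, 0.0 kcal/mol from the 46.8 kcal/mol at B3LYP-D3(BJ)/def2-TZVP: within that allowance; with nothing added the two barriers lie 1.3 kcal/mol apart; this step is itself among the 138 steps counted.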